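Read the groups off the drawing, `C[NH:1][C:3]1(NN)[NH:9][CH:8]1N>>[H]/[N:9]=[C:3](/NN)[CH:8](N)[NH:1]C`: C3 carries a methylamino group, bound through N1, and a hydrazinyl group, its neighbour C8 carries an amino group and one hydrogen, and N9 carries one hydrogen. In this step, as in every member of its class, a carbon-nitrogen bond forms, two carbon-nitrogen bonds break and a carbon-nitrogen single bond becomes a double bond; the members are steps that start from one molecule, all from a public data set and recomputed here. Membership goes by the changing bonds and by which of them share an atom, not by what else the molecule bears; the largest member has 10 non-hydrogen atoms. What holds these atoms together in the reactant? C3, C8 and N9 make up a ring of three atoms, and the whole neutral molecule is drawn with single bonds. Where does N1 stand relative to C8? It lies two bonds away, through C3. What has to happen to reach the product? The methylamino group has to change carbons: N1-C3 breaks and C8-N1 forms. The ring has to open as well: C8-N9 breaks, and C3-N9 rises to a double bond. Now count the changes at each atom, and you find that N1, C3, C8 and N9 each stand in two of the four changing bonds. The product is an open-chain imine: N9 is doubly bound to C3 and keeps its one hydrogen, and C8 now bears two nitrogen groups, the methylamino group beside the amino group. Barriers from the minimum at the reactant end of the path, in electronic energy, in the gas phase, on geometries optimised at B3LYP-D3(BJ)/def2-SVP. This step's barrier is 47.1 kcal/mol at M06-2X/def2-TZVP and 44.6 kcal/mol at ωB97M-V/def2-TZVP: it moves by -2.5 kcal/mol. The 162 steps of its class computed alike show -1.2 kcal/mol in the median for that change, eight of ten between -1.9 kcal/mol and -0.5 kcal/mol: this step lies under the lower end of that span. Take the barrier at M06-2X/def2-TZVP of a next step computed alike and add the median of its class; the barrier at ωB97M-V/def2-TZVP should lie within 0.7 kcal/mol of that: eight of ten or more of the counted steps lay inside. For this step the sum of 47.1 kcal/mol and the median is 45.9 kcal/mol; the barrier at ωB97M-V/def2-TZVP is 44.6 kcal/mol, 1.3 kcal/mol away, outside the allowance; without the median the distance is 2.5 kcal/mol. This step belongs to the 162 steps counted.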